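`C[B:2](C)[O:9][CH:1]=[CH2:4].FC(F)(F)[CH:3]=[O:7]`

What happens to the new carbon-carbon bond at the transition state when the group on C3 is swapped?

I begin with the drawing. The trifluoromethyl member looks like this: `C[B:2](C)[O:9][CH:1]=[CH2:4].FC(F)(F)[CH:3]=[O:7]>>C[B:2](C)[O:7][C@@H:3](C(F)(F)F)[CH2:4][CH:1]=[O:9]`. The isopropyl member puts `CC(C)C=O` in the place of `O=CC(F)(F)F`: `C[B:2](C)[O:9][CH:1]=[CH2:4].CC(C)[CH:3]=[O:7]>>CC(C)[C@@H:3]([CH2:4][CH:1]=[O:9])[O:7][B:2](C)C`. Nothing else differs.

I read the bonds off. C4 joins C3, so C4-C3 forms. Boron moves across the ring: B2-O7 forms and O9-B2 breaks. C4-C1 drops to a single bond, C1-O9 rises to a double bond, and O7-C3 drops to a single bond. The reacting atoms form a ring of six atoms: C1, O9, B2, O7, C3 and C4.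

The varied group stands on C3 itself. That atom gains a bond. Two questions are open now. What does the swap do to the barrier? And how far has each bond come in each member?

I take the energy to begin with. The setting, unless another is named: electronic energy, ωB97M-V/def2-TZVP//B3LYP-D3(BJ)/def2-SVP, the gas phase, with a barrier measured from the separated molecules. Going from the trifluoromethyl member to the isopropyl member lowers the barrier in electronic energy above the separated molecules at ωB97M-V/def2-TZVP//B3LYP-D3(BJ)/def2-SVP in the gas phase by 1.1 kcal/mol, from 3.9 kcal/mol to 2.8 kcal/mol.

That settles the barrier. Now I go to the saddle point of each member and take the bonds one at a time. By bond order is meant the Wiberg bond order in the IAO basis, at B3LYP-D3(BJ)/def2-SVP.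

The group stands on C3. The next bond to ask about is C4-C3. The share of its change in bond order that C4-C3 has made at the transition state of the isopropyl member, 32%, is larger than that at the transition state of the trifluoromethyl member, 15%.

O7 is the other atom bonded to C3. The next bond is B2-O7. The share of its change in bond order that B2-O7 has made at the transition state of the trifluoromethyl member, 35%, is smaller than that at the transition state of the isopropyl member, 54%.

Now the bond that breaks, O9-B2. The share of its change in bond order that O9-B2 has made at the transition state of the trifluoromethyl member, 21%, is smaller than that at the transition state of the isopropyl member, 32%.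

I look inside the isopropyl member and set its bonds against each other. B2-O7 is further along than O9-B2 at the transition state of the isopropyl member. At the transition state of the isopropyl member, O9-B2 and C4-C3 are about equally far along.

Now all three bonds at once. The mean share of their change in bond order that the three forming and breaking bonds have made at the transition state of the trifluoromethyl member, 24%, is smaller than that at the transition state of the isopropyl member, 39%. The transition state is early in both members.

How evenly do the three bonds change? The synchronicity at the transition state of the isopropyl member, 0.82, is larger than that at the transition state of the trifluoromethyl member, 0.76.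

Where does each step end? In both products boron sits on O7 and C1-O9 is a double bond. The reaction energy in electronic energy between the separate, relaxed molecules of the two sides at ωB97M-V/def2-TZVP//B3LYP-D3(BJ)/def2-SVP in the gas phase for the isopropyl member, -26.6 kcal/mol, is higher than that for the trifluoromethyl member, -36.8 kcal/mol.

Now the two barriers once again. The barrier in electronic energy above the separated molecules at B3LYP-D3(BJ)/def2-SVP in the gas phase for the trifluoromethyl member, -1.1 kcal/mol, and that for the isopropyl member, -1.6 kcal/mol, are about the same.

One question remains, and I put it plainly. Does the progress of C4-C3 go along with the barrier here?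

In this pair the lower barrier in electronic energy above the separated molecules at ωB97M-V/def2-TZVP//B3LYP-D3(BJ)/def2-SVP in the gas phase goes with the larger share of its change in bond order that C4-C3 has made at the transition state.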